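The forecaster thought first of a formyl hydrogen that would have to change carbons while carbon monoxide leaves. The structures say this much without any computation. In `CC(=O)OC[CH:9](C)[CH:6]=[O:5]` the aldehyde carbon C6 carries H6 and O5 and is joined to C9, and C9 bears a methyl group and the methylene group that leads on to the ester oxygen. In the products `[C-:6]#[O+:5]` and `C[CH2:9]COC(C)=O` the former H6 sits on C9. So C9-H6 forms, C6-H6 breaks and C9-C6 breaks, and the three atoms C9, C6 and H6 make up the ring of reacting atoms at the saddle point.

What would such a step cost? The forecaster reasoned that the hydrogen would have to sit bridged between the two carbons while the carbon-carbon bond was already largely gone. It reasoned that the stability of carbon monoxide would be collected only late, so that the bond breaking should be paid for beforehand and the barrier should be costly. The branching at C9 was expected to weaken the carbon-carbon bond slightly and to steady whatever character would develop on C9, which should take something off the barrier. The forecaster judged that the ester group would act only weakly from its distance.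

And the geometry? The forecaster pictured C6-H6 as stretched well past its normal length, with the hydrogen expected to stay closer to C6 than to C9. It thought that C9-C6 would be extended substantially, since that bond should be mostly severed before the hydrogen could settle on C9. The forecaster concluded that both changes would stand near their midpoint and that the transition state should be central.

What has to be known before anything else is whether the located structure is a proper saddle point, and what moves in it. The optimised structure has a single imaginary frequency of 1451i cm-1, and C9-H6 makes up 95% of the stretching of the three forming and breaking bonds in the imaginary mode.

Where is the hydrogen? Its bond to the aldehyde carbon starts with C6-H6 measuring 1.12 Å at the reactant end of the path, and the saddle point shows C6-H6 measuring 1.14 Å at the transition state. The forecast of 1.40 Å for C6-H6 came out 0.26 Å too long. The other side of the hydrogen has to be asked about as well: C6-H6 at the transition state, 1.14 Å, is shorter than C9-H6, 1.84 Å.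

How far apart are the two carbons? The calculation finds C9-C6 measuring 1.52 Å at the reactant end of the path and then C9-C6 measuring 2.24 Å at the transition state. On this carbon-carbon distance, the forecast of 1.95 Å for C9-C6 came out 0.29 Å too short.

Lengths alone do not tell how much bonding remains, and for that a definition is needed: by bond order is meant the Wiberg bond order in the IAO basis, by charge the IAO charge, at B3LYP-D3(BJ)/def2-SVP. With it, the bond order of C6-H6 at the transition state, 0.73, is larger than that of C9-C6, 0.57. The carbonyl bond has a bond order of 2.16 for C6-O5 at the transition state. How does charge sit on the two atoms that are to be joined? On the carbon the computed values are a charge of -0.15 e on C9 at the reactant end of the path and a charge of -0.29 e on C9 at the transition state; on the hydrogen they are a charge of 0.09 e on H6 at the reactant end of the path and a charge of 0.27 e on H6 at the transition state.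

How high is the barrier? A convention has to be fixed before any energy can be read: energies are given in electronic energy at ωB97M-V/def2-TZVP//B3LYP-D3(BJ)/def2-SVP in the gas phase, unless something else is named, and a barrier is counted from the minimum at the reactant end of the path. How much depends on the functional? The geometry level itself yields a barrier of 77.0 kcal/mol in electronic energy above the minimum at the reactant end of the path at B3LYP-D3(BJ)/def2-SVP in the gas phase. A second functional yields a barrier of 82.3 kcal/mol in electronic energy above the minimum at the reactant end of the path at M06-2X/def2-TZVP//B3LYP-D3(BJ)/def2-SVP in the gas phase. The value to be judged is a barrier of 81.8 kcal/mol in electronic energy above the minimum at the reactant end of the path at ωB97M-V/def2-TZVP//B3LYP-D3(BJ)/def2-SVP in the gas phase. The blind forecast of 79.0 kcal/mol for the barrier in electronic energy above the minimum at the reactant end of the path at ωB97M-V/def2-TZVP//B3LYP-D3(BJ)/def2-SVP in the gas phase came out 2.8 kcal/mol too low. From one end of the path to the other the calculation leaves a -2.9 kcal/mol reaction energy in electronic energy between the minima at the two ends of the path at ωB97M-V/def2-TZVP//B3LYP-D3(BJ)/def2-SVP in the gas phase.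

There remains the question of where on the path the saddle point lies. Bond by bond, C9-C6 stands at 41% of its change in bond order at the transition state, C6-H6 stands at 18% of its change in bond order, and C9-H6 stands at 8% of its change in bond order. Over all of them, the three forming and breaking bonds have made 23% of their change in bond order on average. As to position, the blind forecast that the transition state would be central does not hold: this is an early transition state.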